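Bonds to make and break in `CO[C@@H:5]1[CH:9]=[C:4](c2ccoc2)[C:2]1=O>>CO/[CH:5]=[CH:9]\[C:4](c1ccoc1)=[C:2]=O`: C2-C5 breaks, C2-C4 rises to a double bond, C9-C5 rises to a double bond, and C4-C9 drops to a single bond. As drawn, from left to right, this step is an electrocyclic ring opening of a cyclobutenone to a vinylketene.

Start with the reactant. Its four-membered ring runs C2, C4, C9, C5 and back to C2, all four ring atoms carbon. C2 is the ketone carbon: it carries the exocyclic oxygen and has C4 and C5 as its ring neighbours. C4 is one end of the ring double bond and bears the furan ring, attached through a carbon one atom removed from the furan oxygen. C9, the other end of that double bond, carries one hydrogen. C5 is the saturated ring carbon, a stereocentre as drawn, with a methoxy group and a hydrogen on it. The breaking bond C2-C5 therefore joins the ketone carbon to the carbon with the methoxy group. The bonds inside the furan ring and those of the methoxy group stay as drawn on both sides of the arrow.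

New in the product `CO/[CH:5]=[CH:9]\[C:4](=[C:2]=O)c1ccoc1`: the four-membered ring is gone and the carbons form an open chain. C2 now has two double bonds, one to its oxygen and one to C4, and this is the ketene unit. C4 bears the furan ring and is singly bonded to C9. The stereocentre at C5 is gone. C5 and C9 each carry one hydrogen, C5 keeps the methoxy group, and the new double bond between them is drawn with the methoxy group and C4 cis.

Counted from the reactant at its lowest located minimum: electronic energies, gas phase, geometries from B3LYP-D3(BJ)/def2-SVP throughout. From B3LYP-D3(BJ)/def2-SVP to B3LYP-D3(BJ)/def2-TZVP this step's barrier goes from 33.6 kcal/mol to 32.9 kcal/mol: by -0.7 kcal/mol. In its class, 578 steps computed alike, the same change comes to -1.3 kcal/mol in the median and to between -2.1 kcal/mol and -0.7 kcal/mol in eight of ten: this step lies at the upper edge of that span. What to allow for on a next step of this class computed alike: 0.8 kcal/mol around the barrier at B3LYP-D3(BJ)/def2-SVP with the class's median added, as in eight of ten or more of these steps. Held against this step: the sum, 32.3 kcal/mol, lies 0.6 kcal/mol from the barrier at B3LYP-D3(BJ)/def2-TZVP, 32.9 kcal/mol: inside the allowance.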